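The question is how high the barrier of the step `C[C@:8]12C[C@@H](Oc3ccccc3)[C@H:4]([CH:3]=[N:1]1)[N:6]=[N:2]2>>C[C:8]1=[N:1][CH:3]=[CH:4][C@H](Oc2ccccc2)C1.[N:6]#[N:2]` stands, and from where it is counted.

In the reactant, C8 carries a methyl group and a ring methylene, and it is bonded to N1 and N2. C4 carries one hydrogen and is bonded to C3, N6 and the ring carbon that bears the phenoxy group. The three bridges between C8 and C4 are the imine pair C3 and N1, the azo pair N2 and N6, and the methylene with the phenoxy-bearing carbon. The bonds C8-N2 and N6-C4 break, so the azo pair leaves as dinitrogen. C8-N1 rises to a double bond, C4-C3 rises to a double bond, and C3-N1 drops to a single bond. The product ring has six members, one of them nitrogen. The step drawn here, read from left to right, is a retro-Diels-Alder loss of dinitrogen from the bridged adduct of an azine and an alkene or allene.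

The forecaster reasoned that two weak carbon-nitrogen single bonds, a nitrogen-nitrogen double bond and the imine pi bond were being traded for a nitrogen-nitrogen triple bond and two new pi bonds in a conjugated ring. It expected a strongly exothermic step from that trade. The forecaster pictured a transition state in which both carbon-nitrogen bonds lengthened together. It expected developing conjugation across C8, N1, C3 and C4 to stabilise that transition state. The forecaster thought the methyl group on C8 would help the incipient double bond there. It reasoned that the polarised imine bridge would lower the barrier against a purely carbocyclic analogue.

Unless the sentence names something else, read every energy as electronic energy at ωB97M-V/def2-TZVP on geometries from B3LYP-D3(BJ)/def2-SVP in the gas phase and every barrier as measured from the reactant at its lowest located minimum. For this saddle point the calculation arrives at a barrier of 9.6 kcal/mol at ωB97M-V/def2-TZVP//B3LYP-D3(BJ)/def2-SVP in the gas phase, in electronic energy, above the reactant at its lowest located minimum. Concerning the barrier, the blind forecast of 21.0 kcal/mol for the barrier in electronic energy above the reactant at its lowest located minimum at ωB97M-V/def2-TZVP//B3LYP-D3(BJ)/def2-SVP in the gas phase proved 11.4 kcal/mol too high.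

The reactant end of the path offers a second starting point. The saddle point stands at a barrier of 9.5 kcal/mol at ωB97M-V/def2-TZVP//B3LYP-D3(BJ)/def2-SVP in the gas phase, in electronic energy, above the minimum at the reactant end of the path.

The next question is the level of theory, with the geometries kept. The barrier in electronic energy above the reactant at its lowest located minimum in the gas phase, always with the saddle point and the minima on both sides as optimised at B3LYP-D3(BJ)/def2-SVP, comes to 6.2 kcal/mol at B3LYP-D3(BJ)/def2-SVP, 5.1 kcal/mol at B3LYP-D3(BJ)/def2-TZVP, 10.8 kcal/mol at ωB97X-D/def2-SVP, 9.9 kcal/mol at ωB97X-D/def2-TZVP and 9.6 kcal/mol at ωB97M-V/def2-TZVP. Written as a shift, going from B3LYP-D3(BJ)/def2-SVP to B3LYP-D3(BJ)/def2-TZVP//B3LYP-D3(BJ)/def2-SVP, in electronic energy in the gas phase, lowers the barrier, counted from the reactant at its lowest located minimum, by 1.1 kcal/mol. In the same terms, going from B3LYP-D3(BJ)/def2-SVP to ωB97X-D/def2-SVP//B3LYP-D3(BJ)/def2-SVP, in electronic energy in the gas phase, raises the barrier, counted from the reactant at its lowest located minimum, by 4.6 kcal/mol, and going from B3LYP-D3(BJ)/def2-SVP to ωB97X-D/def2-TZVP//B3LYP-D3(BJ)/def2-SVP, in electronic energy in the gas phase, raises the barrier, counted from the reactant at its lowest located minimum, by 3.7 kcal/mol.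

Continuum solvent comes last. Going from the gas phase to a conductor-like polarizable continuum model of acetonitrile at B3LYP-D3(BJ)/def2-SVP, in electronic energy, raises the barrier, counted from the reactant at its lowest located minimum, by 1.8 kcal/mol, and going from the gas phase to the SMD (solvation model based on density) continuum model of acetonitrile at B3LYP-D3(BJ)/def2-SVP, in electronic energy, raises the barrier, counted from the reactant at its lowest located minimum, by 2.2 kcal/mol. For the second solvent, going from the gas phase to a conductor-like polarizable continuum model of toluene at B3LYP-D3(BJ)/def2-SVP, in electronic energy, moves the barrier, counted from the reactant at its lowest located minimum, by 1.0 kcal/mol: the two values count as about the same. With its other model, going from the gas phase to the SMD (solvation model based on density) continuum model of toluene at B3LYP-D3(BJ)/def2-SVP, in electronic energy, moves the barrier, counted from the reactant at its lowest located minimum, by 0.9 kcal/mol: the two values count as about the same.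

The step closes with a reaction energy of -38.7 kcal/mol at ωB97M-V/def2-TZVP//B3LYP-D3(BJ)/def2-SVP in the gas phase, in electronic energy, between the minima at the two ends of the path. The path also carries a reaction energy of -37.3 kcal/mol at B3LYP-D3(BJ)/def2-SVP in the gas phase, in electronic energy, between the minima at the two ends of the path. The step shows a reaction energy of -36.2 kcal/mol at ωB97M-V/def2-TZVP//B3LYP-D3(BJ)/def2-SVP in the gas phase, in electronic energy, between the separate, relaxed molecules of the two sides. The blind forecast of -46.0 kcal/mol for the reaction energy in electronic energy between the separate, relaxed molecules of the two sides at ωB97M-V/def2-TZVP//B3LYP-D3(BJ)/def2-SVP in the gas phase proved 9.8 kcal/mol too low.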